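Note to self: read the drawing before any number. The step: `Cn1nc([c:9](c1C1OC[C@H](N=1)c1ccc(cc1)Oc1ccccc1)[Cl:1])CC.[n-:7]1cccc1>>c1cc(ccc1[C@@H]1COC(c2[c:9](c(CC)nn2C)-[n:7]2cccc2)=N1)Oc1ccccc1.[Cl-:1]`. The substrate is built on a five-membered ring with two adjacent nitrogens, one of which bears a methyl group. C9 belongs to that ring and bears Cl1. One ring neighbour of C9 bears the ethyl group, and the other bears the oxazoline ring. The pyrrolide carries its formal negative charge on N7. Between the two sides of the arrow, C9-N7 forms and C9-Cl1 breaks.

What happens here is an attack of an anion at a halogen-bearing aromatic carbon.

How high is the barrier of this step? Which kind of energy goes into that number, and which zero sits under it?

For these notes, counting starts at the separated molecules, with gas-phase electronic energy, where nothing else is named. The neural network potential OrbMol v2 gave both energies and geometries. The calculation gives the step a barrier of 4.5 kcal/mol above the isolated molecules, in electronic energy. The barrier comes from one initial conformer.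

What happens to that number with thermal terms included? Treating low modes after Grimme means giving each vibration an entropy between that of a harmonic oscillator and that of a free rotor, closer to the rotor the softer the vibration, while zero-point energy and enthalpy stay harmonic. Next comes free energy, where on the scale of free energy (1 atm, 298 K, low modes after Grimme), the barrier from the separated molecules stands 14.1 kcal/mol above its value in electronic energy. The step then carries a barrier of 18.6 kcal/mol above the separate molecules, in free energy.

Now the zero. Two partners offer two of them: the isolated molecules, or the pair held together in one minimum. The second zero gives a barrier of 28.9 kcal/mol above the partners' complex, in electronic energy. From the partners' complex the electronic barrier is 24.4 kcal/mol higher than from the separate molecules. In free energy, the same saddle point carries a barrier of 28.8 kcal/mol above the complex of both partners, in free energy.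

In the product, C9 bears the pyrrole ring through N7, and Cl1 has left as chloride. This step has a -34.6 kcal/mol reaction energy from start to end of the path, the products staying together as one complex (a count from the complex of the reactants, not from the separated molecules), in electronic energy. The potential stands in for ωB97M-V with def2-TZVPD. To agree with DFT on similar steps, the energy of the saddle point was lowered by three tenths of a kcal/mol.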